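How far along its path does the saddle point of this step lie, and where does that position stand among the steps of its class?

At the reactant end of the path, before any bond has started to change, the labelled atoms stand in two separate molecules, and the whole reaction as drawn is `C[C:3]#[N+:1][S-:8].CO[C:2]1=[CH:6]CCCC1=O>>CO[C@@:2]12C(=O)CCC[C@@H:6]1[C:3](C)=[N:1][S:8]2`. As drawn, from left to right, this step is a 1,3-dipolar cycloaddition of a nitrile sulfide to an alkene.

One molecule is `C[C:3]#[N+:1][S-:8]`, a chain of four heavy atoms. C3 bears a methyl group and is joined to N1 by a triple bond. N1 carries a formal positive charge and stands between C3 and S8. S8 is the end of the chain and carries a formal negative charge.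

The other molecule is `CO[C:2]1=[CH:6]CCCC1=O`, a six-membered ring of carbon atoms with one double bond in the ring, between C2 and C6. C2 bears a methoxy group and no hydrogen, and its other ring neighbour is the ketone carbon. C6 bears one hydrogen, and its other ring neighbour is a methylene group. The two ends of the double bond therefore carry different groups: oxygen on C2 and a carbonyl group next to it, hydrogen on C6.

Two bonds form between the molecules. C3-C6 joins the methyl-bearing carbon of the chain to the hydrogen-bearing carbon of the ring. S8-C2 joins the sulfur end of the chain to the methoxy-bearing carbon. C6-C2 drops to a single bond. C3-N1 is triple as drawn on the left and double as drawn on the right. Both formal charges are gone from the drawn product.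

That product is `CO[C@@:2]12C(=O)CCC[C@@H:6]1[C:3](C)=[N:1][S:8]2`. In it C2, C6, C3, N1 and S8 make up a five-membered ring, which shares C2 and C6 with the six-membered ring. C2 now bears the methoxy group, S8, the ketone carbon and C6. C6 bears its hydrogen, C3, the ring methylene group and C2. The methyl group stays on C3, and the ketone group stays next to C2.

Energies are electronic, at B3LYP-D3(BJ)/def2-SVP in the gas phase, counted from the complex of the two partners; how far a bond has come means the share made of its change in Wiberg bond order between the path's two ends. 8.2 kcal/mol is the barrier, -29.0 kcal/mol the reaction energy. The saddle point has C3-C6 at 2.23 Å (bond order 0.27) and S8-C2 at 3.04 Å (bond order 0.11). At the saddle point the two forming bonds have come 20% of their way on the mean; its class, 410 steps computed alike, has a median of 27%, with eight of ten from 22% to 32%: this step lies under the lower end of that span. Cut in two at their median reaction energy, -33.6 kcal/mol, these steps part so: the more downhill half has its saddle points at a median of 26%, the other half at 29%: in this class the bonds have come less far at the saddle points of the more downhill steps; this step is of the less downhill half. Three classes computed alike, in the order of their median reaction energies, each with that median and with the median of how far the bonds have come at its saddle points: this step's class, 410 steps: -33.6 kcal/mol, 27%; a loss of carbon dioxide from a beta-lactone ([2+2] cycloreversion to an alkene), 142 steps: -14.7 kcal/mol, 59%; a cheletropic loss of carbon monoxide from a cyclic ketone to a diene, 333 steps: +28.4 kcal/mol, 58%. On a next step of this step's class allow for 5 points to either side of the class's median: eight of ten or more of its steps lie within that; less far the more downhill that next step is. For steps of this kind the more reliable ωB97M-V/def2-TZVP puts the reaction energy about 10 kcal/mol lower than B3LYP-D3(BJ)/def2-SVP does, which would make it about -39 kcal/mol for this step. ωB97M-V/def2-TZVP also gives this step a barrier of 12.5 kcal/mol. At ωB97M-V/def2-TZVP the median reaction energy for this step's class would be about -44 kcal/mol in place of -33.6 kcal/mol.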